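`O[C@@:9]12C[O:1][C@@H:4]1C2`

A hydroxyl group sits on C9, H4 sits on C4, and the ring oxygen O1 is bonded to C4: `O[C@@:9]12C[O:1][C@@H:4]1C2>>O[C@@H:9]1C[O+:1]=[C-:4]C1`. The steps of one class all share one pattern of changing bonds between the same elements; in this step a carbon-hydrogen bond forms, a carbon-carbon bond breaks, a carbon-hydrogen bond breaks and a carbon-oxygen single bond becomes a double bond; the members are steps that start from one molecule, taken from two public data sets and computed anew. The class takes in which changing bonds share an atom and leaves out all else in a structure; in size the members go up to 10 non-hydrogen atoms.

The reactant is a small fused bicycle with an alcohol group on it. Its five ring atoms are four carbons and one oxygen, and they make a four-membered ring and a three-membered ring that share one carbon-carbon bond. That shared bond is C9-C4. The four-membered ring runs from C9 through a methylene carbon to O1, then to C4 and back to C9. The three-membered ring is closed by the other methylene carbon, which is bonded to both C9 and C4. C9 has four heavy neighbours: the hydroxyl oxygen, C4 and the two methylene carbons. C4 has three heavy neighbours, namely C9, O1 and one methylene carbon, and its fourth bond goes to H4.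

In this step C4-H4 breaks and the new C9-H4 bond forms. C9-C4 breaks in the same step, and C4-O1 rises to a double bond. The product has one five-membered ring made of the same five atoms. C9 now bears the hydroxyl group and the former H4. C4 is bonded to O1 and one methylene carbon and carries a formal negative charge, while O1 carries a formal positive charge.

In this class one molecule passes through the saddle point; level, geometries and harmonic frequencies: B3LYP-D3(BJ)/def2-SVP; an ideal gas, 298.15 K, 1 atm; barriers count from the minimum at the reactant end of the path. From electronic to Gibbs free energy a barrier adds three changes: zero-point energy, thermal enthalpy, and entropy times minus the temperature. -2.8 kcal/mol: that is the correction of this step, whose barrier is 56.1 kcal/mol in electronic energy and 53.3 kcal/mol in free energy. The class is counted over 199 steps: their median correction is -4.2 kcal/mol, and four in five of them fall between -6.1 kcal/mol and -3.2 kcal/mol; the step told here lies over that range. To estimate a further step of this class, take 4.2 kcal/mol off its electronic barrier and expect to be within 1.9 kcal/mol, as for at least four in five counted steps. Here: 51.9 kcal/mol with the median correction, 53.3 kcal/mol by the calculation: 1.4 kcal/mol apart, inside the margin; the margin is the longer of that range's two sides from the median, so a step beyond the end nearer the median can still lie inside it.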